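`N#C[C:8]1=[CH:5][CH:6]=[CH:4]C1.FC(F)(F)[CH:3]=[O:9]>>N#C[C@@:8]12C[C@@H:4]([CH:6]=[CH:5]1)[C@H:3](C(F)(F)F)[O:9]2`

`C[C:8]1=[CH:5][CH:6]=[CH:4]C1.FC(F)(F)[CH:3]=[O:9]>>C[C@@:8]12C[C@@H:4]([CH:6]=[CH:5]1)[C@H:3](C(F)(F)F)[O:9]2`

One class holds both reactions shown: taken from left to right as drawn, either one is a hetero-Diels-Alder reaction of a diene with a heterodienophile.

One group separates the two reactions: the cyano member has a cyano group on C8, and the methyl member has a methyl group there. On the left-hand side of each stand two molecules. One is a five-membered ring diene with double bonds C5-C8 and C4-C6, its ring closed by a methylene carbon between C4 and C8. The other is trifluoroacetaldehyde, whose C3 carries the trifluoromethyl group and is double-bonded to O9. On the right-hand side of each stands one bicyclic molecule: a six-membered ring of C8, C5, C6, C4, C3 and O9, with the methylene carbon as a one-carbon bridge between C4 and C8. Two bonds are new on the right: C4-C3 forms and C8-O9 forms. C5-C8 drops to a single bond, C4-C6 drops to a single bond, and C3-O9 drops to a single bond. C6-C5 rises to a double bond. The changed group sits directly on C8, an atom whose bonds change. On the left-hand side C8 is a diene end, double-bonded to C5; on the right-hand side C8 is a bridgehead, bonded to O9. The group stands on neither C4 nor C3, the two atoms of the other new bond.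

A reaction energy is, for both members, the difference between the separate, relaxed molecules of the two sides, left-hand side subtracted from right-hand side; which member has the lower, that is the more negative, reaction energy is said only for differences above 1.0 kcal/mol; the level B3LYP-D3(BJ)/def2-SVP and the gas phase are common to the four reaction energies; reactants and products keep the structures optimised at B3LYP-D3(BJ)/def2-SVP, where their harmonic frequencies are computed as well; each free energy is that of ideal gases at 1 atm and 298.15 K; two molecules end as one in both reactions: translation and rotation are given up for vibration, a loss of entropy that the free energy counts and the electronic energy does not.

Taken in electronic energy, the reaction energy is -10.2 kcal/mol in the cyano member's case and -20.9 kcal/mol in the methyl member's: a difference of 10.7 kcal/mol, and the methyl member lies lower.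

In free energy, 8.6 kcal/mol is computed as the reaction energy of the cyano member, -1.6 kcal/mol as that of the methyl member: a difference of 10.2 kcal/mol, and the methyl member lies lower.

The difference, the methyl member's reaction energy less the cyano member's, is what a formal exchange would cost or give: the methyl member's reaction forwards together with the cyano member's backwards.

From electronic energy to free energy, +18.8 kcal/mol is the shift of the cyano member's reaction energy and +19.3 kcal/mol that of the methyl member's; the difference between the two changes by 0.5 kcal/mol, from -10.7 kcal/mol to -10.2 kcal/mol.

For this class the count runs over 479 pairs, which draw on 470 reactions: the median sizes are 18.9 kcal/mol for the shift of a reaction energy and 0.3 kcal/mol for the change of a difference; in eight pairs out of ten the change stays at 0.7 kcal/mol or less; a lower member is named in electronic energy in 337 pairs; in free energy that member stays lower in 317, gives way in none, and the call is too close in 20; this pair is part of that count.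

Given a further pair from this class, the difference in free energy can be put equal to the one in electronic energy, a rule that is off by 0.7 kcal/mol or less eight times out of ten; in 317 of the 337 ranked pairs the lower member stays the same; for a single reaction energy the median shift is 18.9 kcal/mol, two times the difference's 0.3 kcal/mol or more; the counts compare one setting with the other and give no verdict on the harmonic treatment.

In this pair the difference changes by 0.5 kcal/mol, within the rule's 0.7 kcal/mol; in electronic energy as in free energy, the lower reaction energy belongs to the methyl member.

How often such an estimate holds was counted on some computed cases of the class; for further cases it may hold less often.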